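Start with the bonds, class, and read them off this drawing: `C[N+:5](=[CH2:6])[C-:7](C#N)[C:3](C1CCC1)=[O:4]>>C[N:5]1[CH2:6][O:4][C:3](C2CCC2)=[C:7]1C#N`. C6-O4 forms, and the drawing has no bond that breaks. What else changes? N5-C6 drops to a single bond, C3-O4 drops to a single bond, and C7-C3 rises to a double bond. Now look at the atoms around those bonds. In the reactant, N5 carries the formal plus charge and C7 carries the formal minus charge, while the product has neither charge. The methyl group stays on N5, the cyano group stays on C7, and the cyclobutyl ring stays on C3. The drawn product has a five-membered ring.

The step drawn here, read from left to right, is a ring closure of an acyl azomethine ylide to a 4-oxazoline.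

So how high is the barrier of this step? And what do you mean when you say "the barrier"? One saddle point can be quoted as several numbers, all of them correct, so you have to ask three things. From which point do you count? With which level of theory? In which surroundings?

Let us fix a convention: the level is ωB97M-V/def2-TZVP//B3LYP-D3(BJ)/def2-SVP in the gas phase and the energies are given in electronic energy, unless something else is named; a barrier is counted from the reactant at its lowest located minimum. For this ring closure, the calculation gives a barrier in electronic energy above the reactant at its lowest located minimum at ωB97M-V/def2-TZVP//B3LYP-D3(BJ)/def2-SVP in the gas phase that comes to 9.4 kcal/mol.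

Is there a second starting point? Yes, the minimum at the reactant end of the path is a starting point of its own. Counted from there, the same saddle point has a barrier in electronic energy above the minimum at the reactant end of the path at ωB97M-V/def2-TZVP//B3LYP-D3(BJ)/def2-SVP in the gas phase that comes to 6.7 kcal/mol.

Now turn to the level of theory. What does each one give for the same structures? In the calculation, with the saddle point and the minima on both sides kept as optimised at B3LYP-D3(BJ)/def2-SVP, the barrier in electronic energy above the reactant at its lowest located minimum in the gas phase comes to 11.4 kcal/mol at B3LYP-D3(BJ)/def2-SVP, 11.9 kcal/mol at M06-2X/6-311+G(d,p), 9.8 kcal/mol at PBE0-D3(BJ)/def2-TZVP, 10.6 kcal/mol at ωB97X-D/def2-SVP and 9.4 kcal/mol at ωB97M-V/def2-TZVP.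

You can also set these numbers against the level that produced the geometries. In the first comparison, going from B3LYP-D3(BJ)/def2-SVP to M06-2X/6-311+G(d,p)//B3LYP-D3(BJ)/def2-SVP, in electronic energy in the gas phase, moves the barrier, counted from the reactant at its lowest located minimum, by 0.5 kcal/mol, which counts as about the same. In the second, going from B3LYP-D3(BJ)/def2-SVP to PBE0-D3(BJ)/def2-TZVP//B3LYP-D3(BJ)/def2-SVP, in electronic energy in the gas phase, lowers the barrier, counted from the reactant at its lowest located minimum, by 1.6 kcal/mol. In the third, going from B3LYP-D3(BJ)/def2-SVP to ωB97X-D/def2-SVP//B3LYP-D3(BJ)/def2-SVP, in electronic energy in the gas phase, moves the barrier, counted from the reactant at its lowest located minimum, by 0.8 kcal/mol, which counts as about the same.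

What about the surroundings? For one solvent, going from the gas phase to a conductor-like polarizable continuum model of acetonitrile at B3LYP-D3(BJ)/def2-SVP, in electronic energy, moves the barrier, counted from the reactant at its lowest located minimum, by 0.8 kcal/mol, which counts as about the same, and going from the gas phase to the SMD (solvation model based on density) continuum model of acetonitrile at B3LYP-D3(BJ)/def2-SVP, in electronic energy, moves the barrier, counted from the reactant at its lowest located minimum, by 0.4 kcal/mol, which counts as about the same. For the other solvent, going from the gas phase to a conductor-like polarizable continuum model of toluene at B3LYP-D3(BJ)/def2-SVP, in electronic energy, moves the barrier, counted from the reactant at its lowest located minimum, by 0.4 kcal/mol, which counts as about the same, and going from the gas phase to the SMD (solvation model based on density) continuum model of toluene at B3LYP-D3(BJ)/def2-SVP, in electronic energy, moves the barrier, counted from the reactant at its lowest located minimum, by 0.1 kcal/mol, which counts as about the same.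

And where does the step lead? The step has a reaction energy of -4.0 kcal/mol in electronic energy between the minima at the two ends of the path at B3LYP-D3(BJ)/def2-SVP in the gas phase. The step shows a reaction energy of -10.7 kcal/mol in electronic energy between the minima at the two ends of the path at ωB97M-V/def2-TZVP//B3LYP-D3(BJ)/def2-SVP in the gas phase.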